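Look at which groups sit on the reacting atoms as drawn: `C#[C:7][CH2:6][CH2:3][C:8](=O)CO>>C#[C:7][C:8](=O)CO.[CH2:6]=[CH2:3]`. Sorted by what happens to the bonds, this step stands with steps that start from one molecule, from two public data sets, recomputed at one level, in which likewise a carbon-carbon bond forms, two carbon-carbon bonds break and a carbon-carbon single bond becomes a double bond. The class takes in which changing bonds share an atom and leaves out all else in a structure; in size the members go up to 10 non-hydrogen atoms. What do you find at C8? It is the carbonyl carbon of a ketone, and it bears a hydroxymethyl group and the methylene carbon C3. C3 is joined to a second methylene carbon, C6. What sits at the far end of that pair? C6 is joined to C7, the inner carbon of a terminal alkyne, and C7 holds the triple bond to a carbon with one hydrogen. You are looking at one open chain of six carbons, and the reacting atoms are C8, C3, C6 and C7. Which bonds must break? C3-C8 breaks, and C6-C7 breaks. Which bond is new? C8-C7 forms, joining the carbonyl carbon to the alkyne carbon. What happens between the two methylene carbons? C3-C6 rises to a double bond. At the saddle point, these reacting atoms form a ring of four atoms. What do you have at the product end? You have two molecules: ethene, with its double bond between C3 and C6, and a ketone whose carbonyl carbon C8 now bears the ethynyl group through C7. In this class one molecule passes through the saddle point; its barriers here are measured from the minimum at the reactant end of the path, at B3LYP-D3(BJ)/def2-SVP, gas phase, on that level's own geometries and harmonic frequencies. No vibration is ever at rest; what all of them keep at absolute zero is the zero-point energy, and its change enters the barrier. This step's barrier goes from 82.0 kcal/mol in electronic energy to 79.1 kcal/mol with zero-point energy: by -2.9 kcal/mol. -2.8 kcal/mol is the median correction over 406 of the class's steps, and -3.8 kcal/mol to -2.0 kcal/mol holds four in five of them; the step told here lies inside that range. With 2.8 kcal/mol taken off, the electronic barrier met the barrier with zero-point energy within 1.0 kcal/mol in at least four of five counted steps; the same serves for a further step of the class. What the median correction gives here, 79.2 kcal/mol, misses the computed 79.1 kcal/mol by 0.1 kcal/mol: inside the margin.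

How often such an estimate holds was counted on some computed cases of the class; for further cases it may hold less often.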